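Start with what each reacting atom carries in `CC(=O)[N-:6]/[N+:3](C)=[N:9]/C(F)(F)F.C[C:4]#[CH:1]>>CC(=O)[N:6]1[N:3](C)[N:9](C(F)(F)F)[C:4](C)=[CH:1]1`. The left-hand partner is an open chain of three nitrogens, N6, N3 and N9, and each of the three bears a group. N6, at one end of the chain, bears an acetyl group, which puts a carbonyl carbon right next to this reacting nitrogen, and the drawing gives N6 a negative formal charge. N3, in the middle, bears a methyl group and a positive formal charge. N9, at the other end, bears a trifluoromethyl group, a carbon with three fluorines on it. N9 is joined to N3 by a double bond, and N6 is joined to N3 by a single bond. The two formal charges cancel, and the molecule as a whole is neutral. The other partner is propyne. Its triple bond joins C4 and C1; C4 bears a methyl group, and C1 bears a hydrogen.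

The step drawn here, read from left to right, is a 1,3-dipolar cycloaddition of an azimine to an alkyne.

Each end of the nitrogen chain meets one end of the triple bond. N9, the end with the trifluoromethyl group, goes to C4, the carbon with the methyl group, and the new bond N9-C4 forms. N6, the end with the acetyl group, goes to C1, the carbon with the hydrogen, and the new bond N6-C1 forms. Two bonds form, and none is drawn as breaking. The double bond N9-N3 drops to a single bond, and the triple bond C4-C1 drops to a double bond. N6-N3 is drawn single on both sides. At the saddle point, the reacting atoms N6, N3, N9, C4 and C1 form a ring of five atoms.

The product is drawn as a neutral ring with three nitrogens in a row and two carbons joined by a double bond. Every group stays on the atom that brought it: the acetyl group on N6, a methyl group on N3, the trifluoromethyl group on N9, a methyl group on C4 and the hydrogen on C1. The formal charges of the nitrogen chain are gone from the drawing.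

Energies are electronic, at B3LYP-D3(BJ)/def2-SVP in the gas phase, counted from the complex of the two partners; how far a bond has come means the share made of its change in Wiberg bond order between the path's two ends. The step has a barrier of 15.7 kcal/mol and a reaction energy of -51.1 kcal/mol. The saddle point in numbers: N9-C4 2.29 Å (bond order 0.27) and N6-C1 2.10 Å (bond order 0.34).

On the mean the two forming bonds have come 30% of their way at the saddle point; the 158 steps of its class computed alike show a median of 30%, eight of ten between 28% and 32%: this step lies inside that span. Cut in two at their median reaction energy, -51.5 kcal/mol, these steps part so: the more downhill half has its saddle points at a median of 29%, the other half at 30%: in this class the two halves do not part clearly; this step is of the less downhill half. Taken class by class, 87 classes computed alike: the classes' saddle points lie at a median of 27% in the third with the most downhill median reaction energies (-107.9 kcal/mol to -31.5 kcal/mol), 39% in the middle third, 51% in the third at the uphill end (-9.5 kcal/mol to +39.7 kcal/mol); this step's class, at -51.5 kcal/mol, belongs to the first third; for related steps textbooks know this direction, the more downhill the earlier the saddle point, as the Hammond postulate.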